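Start with what sits on the reacting atoms. The reaction as drawn is `O=C1CC[N+:6](=[CH2:9])[N-:7]1.C[C:4]#[C:5]c1ccccc1F>>C[C:4]1=[C:5](c2ccccc2F)[N:7]2C(=O)CC[N:6]2[CH2:9]1`. In `O=C1CC[N+:6](=[CH2:9])[N-:7]1` the bare methylene carbon C9 is double-bonded to N6, which carries the formal plus charge. N7 carries the formal minus charge and sits right beside the ring carbonyl. The ring of this molecule, as drawn, has five atoms. In `C[C:4]#[C:5]c1ccccc1F` the triple bond runs between C4 and C5: C4 bears a methyl group, and C5 bears the fluorophenyl ring.

Each partner has two reacting ends, and that gives two ways to join them. On path 1, C9-C4 forms and N7-C5 forms, giving `C[C:4]1=[C:5](c2ccccc2F)[N:7]2C(=O)CC[N:6]2[CH2:9]1`, with the methyl-bearing carbon on the methylene and the aryl-bearing carbon on the amide nitrogen. On path 2, C9-C5 forms and N7-C4 forms, giving `C[C:4]1=[C:5](c2ccccc2F)[CH2:9][N:6]2CCC(=O)[N:7]12`, with those two carbons swapped. Each drawn product is a pair of five-membered rings sharing the nitrogen-nitrogen bond. On both paths C9-N6 drops to a single bond and C4-C5 drops to a double bond.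

A chemist at this fork has three questions. How far along is each new bond at the transition state? What barrier does each path have? What distinguishes the two transition states?

Take the bonds. By bond order is meant the Wiberg bond order in the IAO basis, by charge the IAO charge, at B3LYP-D3(BJ)/def2-SVP. Starting with path 1, C9-C4 has covered 38% of the way to its product bond order at the transition state of path 1, and N7-C5 has covered 15% of the way to its product bond order. Path 2 pairs the ends the other way: C9-C5 has covered 34% of the way to its product bond order at the transition state of path 2, and N7-C4 has covered 24% of the way to its product bond order.

Now for the energies. Here the level is ωB97M-V/def2-TZVP//B3LYP-D3(BJ)/def2-SVP in the gas phase, energies are told in electronic energy and a barrier is measured from the separated molecules, save where something else is named. Setting the two barriers side by side, going from path 1 to path 2 lowers the barrier in electronic energy above the separated molecules at ωB97M-V/def2-TZVP//B3LYP-D3(BJ)/def2-SVP in the gas phase by 1.3 kcal/mol, from 9.6 kcal/mol to 8.3 kcal/mol. On that footing, path 2 is favoured over path 1, of the paths computed. Only part of the levels tried name the same path, and this verdict stands at ωB97M-V/def2-TZVP.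

What about the two products? In the calculation, the reaction energy in electronic energy between the separate, relaxed molecules of the two sides at ωB97M-V/def2-TZVP//B3LYP-D3(BJ)/def2-SVP in the gas phase on path 2, -59.2 kcal/mol, is lower than that on path 1, -56.5 kcal/mol.

Next, the transition states themselves. Where do they stand along the paths? Here the transition state is early in both paths. For the atoms of the dipole partner, the two paths are about the same in the charge on C9 and the charge on N7, all at the transition state. The bond picture on path 1 is plain: C9-C4 is further along than N7-C5 at the transition state of path 1.

That leaves the two alkyne carbons, where the paths part ways. The computed charges on path 1 are -0.06 e on C4 at the transition state of path 1 and -0.02 e on C5. Those on path 2 are -0.12 e on C5 at the transition state of path 2 and 0.03 e on C4.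

One more pair of barriers belongs beside the gap above: the barrier in electronic energy above the separated molecules at B3LYP-D3(BJ)/def2-SVP in the gas phase on path 1, 3.2 kcal/mol, and that on path 2, 3.6 kcal/mol, are about the same.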